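The groups on and next to the reacting atoms are the place to start in this labelled reaction: `C/[N:6]=[CH:5]/[CH:8]=[C:9](/c1ccc(Br)cc1)[O:4][C:7](C)=O>>C[N:6](/[CH:5]=[CH:8]\[C:9](c1ccc(Br)cc1)=[O:4])[C:7](C)=O`. The step drawn here, read from left to right, is a 1,5-shift of an acyl group from oxygen to nitrogen. In the starting molecule an acetyl group sits on O4: its carbonyl carbon, C7, carries a methyl group and a doubly bonded oxygen. O4 is attached to C9, which also bears a para-bromophenyl ring and is doubly bonded to C8. C8 carries one hydrogen and is singly bonded to C5, which also carries one hydrogen. C5 is doubly bonded to N6, an imine nitrogen whose other substituent is a methyl group. The molecule is an enol acetate at one end and an imine at the other, and N6 has a free site for the acetyl group at the far end of a five-atom chain that starts at O4.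

In the drawn change, C7 passes from O4 to N6: the N6-C7 bond forms and the O4-C7 bond breaks. Along the chain, C9-O4 rises to a double bond, C8-C9 drops to a single bond, C5-C8 rises to a double bond and N6-C5 drops to a single bond. The product has a ketone at C9, attached to the bromophenyl ring, and an amide at N6, which now bears three carbon substituents: the methyl group, the acetyl group and C5.

The geometries are those optimised in the gas phase, and a solvent model enters by single-point energies on them; every barrier is taken from the reactant at its lowest located minimum; the barriers told here are electronic energies, all at B3LYP-D3(BJ)/def2-SVP. This step's barrier is 7.2 kcal/mol in the gas phase and 7.0 kcal/mol in a conductor-like polarizable continuum model of toluene: a change of -0.2 kcal/mol. With 155 steps of this class counted, the same change of medium shifts the barrier by -0.9 kcal/mol in the median, and by -1.5 kcal/mol to -0.2 kcal/mol in eight of ten; this step belongs to those counted and lies at the upper edge of that span. If a further step of this class is in question, the class's rule gives that step's barrier in the conductor-like model of toluene as the one in the gas phase less 0.9 kcal/mol, plus or minus 0.7 kcal/mol (so far does the span reach from its median); the margin tells how well the one medium's barrier can stand in for the other's, nothing on the continuum model's accuracy; the margin of this class is larger than half of its median shift (0.7 kcal/mol against 0.9 kcal/mol): in eight of ten counted steps the barrier shifts the same way, by -1.5 kcal/mol at one end and -0.2 kcal/mol at the other. With this step's own numbers the rule reads 7.2 kcal/mol less 0.9 kcal/mol, or 6.3 kcal/mol; the calculation in the conductor-like model of toluene gives 7.0 kcal/mol; the two lie 0.7 kcal/mol apart, inside the margin; had nothing been taken off, only 0.2 kcal/mol would lie between the two: this step is served better without the rule.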